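`C[c:3]1[n:7][n:5][n:8](-c2ccc(-c3cccnc3)cc2)[n:1]1`

A methyl group sits on C3 and a biaryl group on N8 in the tetrazole of the reaction `C[c:3]1[n:7][n:5][n:8](-c2ccc(-c3cccnc3)cc2)[n:1]1>>C[C:3]#[N+:1][N-:8]c1ccc(-c2cccnc2)cc1.[N:7]#[N:5]`. As drawn, from left to right, this step is a loss of dinitrogen from a 2,5-disubstituted tetrazole to a nitrile imine. The reactant `C[c:3]1[n:7][n:5][n:8](-c2ccc(-c3cccnc3)cc2)[n:1]1` carries a ring of five atoms, one carbon and four nitrogens. Going round that ring from the carbon, the labelled atoms run C3, N7, N5, N8, N1, and N1 is bonded back to C3. The two substituted positions, C3 and N8, are separated on one side by N1 alone and on the other by N7 and N5. N1, N5 and N7 carry no substituent. The biaryl group is joined to N8 through a carbon of a benzene ring; the position opposite that carbon bears a pyridine ring, bonded through the ring carbon meta to the pyridine nitrogen. Two bonds break in the step: C3-N7 and N8-N5. Both are ring bonds, and they are the two bonds that tie the N7 and N5 pair to the rest of the ring. With both broken, N7 and N5 are bonded to each other and to nothing else, and they leave as dinitrogen, `[N:7]#[N:5]`, in which N5-N7 is a triple bond. What remains is the open chain `C[C:3]#[N+:1][N-:8]c1ccc(-c2cccnc2)cc1`: the methyl group on C3, C3 bonded to N1, N1 bonded to N8, and N8 bonded to the biaryl group. C3-N1 is a triple bond in this structure as drawn, and the formal charges are plus on N1 and minus on N8. N1 stands between C3 and N8 on both sides of the arrow. The methyl group stays on C3 and the biaryl group stays on N8, and no bond within the methyl group or within the two six-membered rings changes. One molecule goes in, and two come out.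

Energies are electronic, at B3LYP-D3(BJ)/def2-SVP in the gas phase, counted from the minimum at the reactant end of the path; how far a bond has come means the share made of its change in Wiberg bond order between the path's two ends. The step has a barrier of 38.6 kcal/mol and a reaction energy of +17.9 kcal/mol. The saddle point in numbers: C3-N7 1.78 Å (bond order 0.54) and N8-N5 2.19 Å (bond order 0.30). There the two breaking bonds have come 68% of their way on the mean; in its class, 74 steps computed alike, the median is 68% and eight of ten lie between 67% and 71%: this step lies at that median. These steps split at their median reaction energy, +20.4 kcal/mol: the less uphill half has its saddle points at a median of 68%, the other half at 69%: within a point of each other: in this class the two halves do not part; this step is of the less uphill half. Three classes, computed alike and ordered by their median reaction energies, each with that median and, behind it, the median of how far the bonds have come at its saddle points: 166 steps of the kind a 1,3-dipolar cycloaddition of a nitrile ylide to an alkene: -61.9 kcal/mol, 23%; 174 steps of the kind a 6 pi electrocyclic ring closure: -22.7 kcal/mol, 40%; this step's own class, 74 steps: +20.4 kcal/mol, 68%. On a next step of this step's class allow for 3 points to either side of the class's median: eight of ten or more of its steps lie within that. At the more reliable ωB97M-V/def2-TZVP the median reaction energy for the 1,3-dipolar cycloaddition of a nitrile ylide to an alkene would be about -70 kcal/mol in place of -61.9 kcal/mol.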